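`CS[C:3](=[S:7])[O:1][C@@:9](C)(C(C)C)[CH3:4]`

I read the drawing and commit to what it shows. C9 carries a methyl group, an isopropyl group, the methyl carbon C4 and O1. Three carbons and one oxygen on C9: this centre is tertiary. H4 sits on C4. O1 leads on to C3. C3 bears a methylthio group and the doubly bonded sulfur S7. Written out, the step is `CS[C:3](=[S:7])[O:1][C@@:9](C)(C(C)C)[CH3:4]>>CS[C:3]([SH:7])=[O:1].CC(C)[C:9](C)=[CH2:4]`.

The step drawn here, read from left to right, is a Chugaev elimination.

Now the bonds. H4-S7 forms. H4-C4 breaks. C9-O1 breaks. C4-C9 rises to a double bond. O1-C3 rises to a double bond, and C3-S7 drops to a single bond. I count the ring at the transition state: S7, H4, C4, C9, O1 and C3, six atoms.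

What should happen? The forecaster reasoned that a single transition state would carry all three bond changes. It expected the transfer of H4 to run ahead of the carbon-oxygen cleavage. The forecaster argued that motion of H4 towards S7 and partial positive charge on C9 would assist each other. The forecaster reasoned that the tertiary centre would stabilise that charge. The forecaster judged the transition state central from how far H4 should have moved. The forecaster reasoned that a tertiary C9 would weaken C9-O1 and lower the barrier, and it guessed a value for that barrier.

I turn to the calculation and fix my terms. Throughout, energies are given in electronic energy at B3LYP-D3(BJ)/def2-SVP in the gas phase, unless something else is named, and a barrier is counted from the minimum at the reactant end of the path. Also, the bond orders are of Wiberg's kind, in the IAO basis.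

I put my eye on H4-S7, H4-C4 and C9-O1. 24% into the stretch of the path in which the bonds change, the electronic energy at B3LYP-D3(BJ)/def2-SVP in the gas phase stands at 16.1 kcal/mol above the minimum at the reactant end of the path; H4-S7 is 2.21 Å long (bond order 0.07), H4-C4 is 1.10 Å long (0.86), C9-O1 is 1.82 Å long (0.59).

How many stages does the path have? The blind forecast that the path would run in one stage holds: the path runs in one stage.

Where does the transition state lie? The transition state lies at 69% of the stretch of the path in which the bonds change. The blind forecast that the transition state would be central holds: the three forming and breaking bonds have made 49% of their change in bond order at the transition state, on average: by that measure (under 40% early, over 60% late) it is central; where it lies on the way, in per cent of the stretch, is another measure.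

Do the bonds change together or one after the other? The blind forecast that H4-S7 would change before C9-O1 along the path does not hold: along the path C9-O1 changes before H4-S7. C9-O1 reaches half of its change at 42% of the stretch of the path in which the bonds change, and H4-S7 reaches half of its change at 77% of that stretch.

H4-C4 still needs placing. Along the path C9-O1 changes before H4-C4. Along the path H4-C4 and H4-S7 change together.

How high is the climb? The calculation gives a 29.9 kcal/mol barrier in electronic energy above the minimum at the reactant end of the path at ωB97M-V/def2-TZVP//B3LYP-D3(BJ)/def2-SVP in the gas phase. The path itself has a 23.5 kcal/mol barrier in electronic energy above the minimum at the reactant end of the path at B3LYP-D3(BJ)/def2-SVP in the gas phase. The blind forecast of 32.0 kcal/mol for the barrier in electronic energy above the minimum at the reactant end of the path at B3LYP-D3(BJ)/def2-SVP in the gas phase lies 8.5 kcal/mol over the calculated value.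

I go on to the three bonds once more, at the far edge of the stretch, and I read H4-S7 there. 100% into the stretch of the path in which the bonds change, the electronic energy at B3LYP-D3(BJ)/def2-SVP in the gas phase stands at 13.8 kcal/mol above the minimum at the reactant end of the path; H4-S7 is 1.37 Å long (bond order 0.87), H4-C4 is 1.89 Å long (0.08), C9-O1 is 2.51 Å long (0.02). At 100% of that stretch the path is not yet at its end: the energy there lies 8.7 kcal/mol above the minimum at the product end of the path. Next comes a reaction energy of 5.1 kcal/mol in electronic energy between the minima at the two ends of the path at B3LYP-D3(BJ)/def2-SVP in the gas phase.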